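Look at what is drawn before you think about anything else. One molecule is `Br[C:2]#[N+:9][O-:1]`: three atoms in a row, O1, N9 and C2, with a formal negative charge on O1, a formal positive charge on N9 and a bromine on C2. The other is `CO/[CH:7]=[CH:3]/C`: a double bond between C7 and C3, with a methoxy group on C7 and a methyl group on C3. Each carbon of that double bond also keeps one hydrogen. What does that give you? Two reacting ends on each molecule: O1 and C2 on one side, C7 and C3 on the other. The methoxy group marks one end of the double bond and the methyl group marks the other. How many ways can the ends meet? Two, and both can be drawn.

In one, O1 goes to the methoxy-bearing carbon. This path is called methoxy-bearing carbon at oxygen, and it is drawn as `Br[C:2]#[N+:9][O-:1].CO/[CH:7]=[CH:3]/C>>CO[C@@H:7]1[O:1][N:9]=[C:2](Br)[C@H:3]1C`. Here C2-C3 forms and O1-C7 forms. In the other, C2 goes to the methoxy-bearing carbon. This is the path called methoxy-bearing carbon at carbon, drawn as `Br[C:2]#[N+:9][O-:1].CO/[CH:7]=[CH:3]/C>>CO[C@H:7]1[C:2](Br)=[N:9][O:1][C@@H:3]1C`. Here C2-C7 forms and O1-C3 forms. On either path a five-membered ring closes, with O1, N9, C2, C3 and C7 as its atoms, C2-N9 drops from a triple to a double bond, and C3-C7 drops to a single bond. What differs is the ring neighbour of the methoxy-bearing carbon: O1 on one path, C2 on the other.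

What would you expect from the structures alone? The forecaster reasoned that the lone pair of the methoxy oxygen would push electron density onto C3. It thought that C3 would then be the nucleophilic end of the double bond and that C7 would be partly cationic. The forecaster expected C2 to be the electrophilic end of the chain and O1 the nucleophilic end. It argued that C3 should pair with C2 and C7 with O1. The forecaster expected that the path called methoxy-bearing carbon at oxygen would have the lower barrier. It judged that the two barriers would stand a clear gap apart, and it guessed a figure for that gap.

Now the barriers. Unless something else is named, barriers are counted from the separated molecules and given in electronic energy, in the gas phase, at ωB97M-V/def2-TZVP//B3LYP-D3(BJ)/def2-SVP. The blind forecast that the methoxy-bearing carbon at oxygen path would have the lower barrier holds: the barrier in electronic energy above the separated molecules at ωB97M-V/def2-TZVP//B3LYP-D3(BJ)/def2-SVP in the gas phase on the methoxy-bearing carbon at oxygen path, 9.4 kcal/mol, is lower than that on the methoxy-bearing carbon at carbon path, 13.1 kcal/mol. As for the size of the gap, the blind forecast of 4.0 kcal/mol for the gap by which the methoxy-bearing carbon at oxygen path would lie below the other, both barriers taken in electronic energy above the separated molecules at ωB97M-V/def2-TZVP//B3LYP-D3(BJ)/def2-SVP in the gas phase, came out 0.3 kcal/mol too large, which counts as a hit.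

Go next to the bonds themselves. Bond orders are Wiberg bond orders in the IAO basis, at B3LYP-D3(BJ)/def2-SVP. On both paths the reacting atoms form a ring of five atoms at the transition state. How far have the new bonds come there? Start with the path called methoxy-bearing carbon at oxygen. C2-C3 has covered 24% of the way to its product bond order at the transition state of the methoxy-bearing carbon at oxygen path, and O1-C7 has covered 13% of the way to its product bond order. Turn now to the path called methoxy-bearing carbon at carbon, where the ring closes through the other pairing of atoms. C2-C7 has covered 28% of the way to its product bond order at the transition state of the methoxy-bearing carbon at carbon path, and O1-C3 has covered 22% of the way to its product bond order.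

With both transition states in view, what does the comparison of the barriers come to? The barrier in electronic energy above the separated molecules at ωB97M-V/def2-TZVP//B3LYP-D3(BJ)/def2-SVP in the gas phase of the methoxy-bearing carbon at oxygen path lies 3.7 kcal/mol below that of the methoxy-bearing carbon at carbon path. The methoxy-bearing carbon at oxygen path is favoured over the methoxy-bearing carbon at carbon path, of the paths computed.

How do the two transition states differ? Begin with their place on the path. The transition state is early in both paths. Set side by side, the mean share of their change in bond order that the two forming bonds have made at the transition state of the methoxy-bearing carbon at carbon path, 25%, is larger than that at the transition state of the methoxy-bearing carbon at oxygen path, 18%. How evenly do the two forming bonds share the change on each path? The synchronicity at the transition state of the methoxy-bearing carbon at carbon path, 0.88, is larger than that at the transition state of the methoxy-bearing carbon at oxygen path, 0.72.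

Now the two rings themselves: `CO[C@@H]1ON=C(Br)[C@H]1C` and `CO[C@H]1C(Br)=NO[C@@H]1C`. For these, the reaction energy in electronic energy between the separate, relaxed molecules of the two sides at ωB97M-V/def2-TZVP//B3LYP-D3(BJ)/def2-SVP in the gas phase on the methoxy-bearing carbon at oxygen path, -62.9 kcal/mol, is lower than that on the methoxy-bearing carbon at carbon path, -55.4 kcal/mol. One more pair of barriers remains. The barrier in electronic energy above the separated molecules at B3LYP-D3(BJ)/def2-SVP in the gas phase on the methoxy-bearing carbon at carbon path, 7.8 kcal/mol, is higher than that on the methoxy-bearing carbon at oxygen path, 4.0 kcal/mol.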